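Question: for the step `N#CC[N:9]=[N+:1]=[N-:7].CC(=O)[C:4]#[CH:2]>>CC(=O)[c:4]1[n:7][n:1][n:9](CC#N)[cH:2]1`, what barrier does the calculation give, and what is to be allowed for on a next step of the same class?

As drawn, from left to right, this step is a 1,3-dipolar cycloaddition of an azide to an alkyne.

Two bonds have to be made, N9-C2 and N7-C4, and none has to be broken outright. Three bonds stay in place with their order reduced: N9-N1, N1-N7 and C2-C4.

The azide, `N#CC[N:9]=[N+:1]=[N-:7]`, is a chain of three nitrogen atoms. N9 is the inner end of that chain and bears a cyanomethyl group, a methylene carbon joined to the cyano group. N1 stands in the middle, joined to N9 and to N7 by double bonds as drawn, and carries the formal positive charge. N7 is the outer end, bonded to N1 alone, and carries the formal negative charge.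

The alkyne, `[CH:2]#[C:4]C(C)=O`, has its triple bond between C2 and C4. C2 is the open end of that triple bond and bears a hydrogen. C4 bears an acetyl group. The cyano group and the acetyl group are drawn the same on both sides of the arrow.

The pairing as drawn joins the substituted nitrogen N9 to the hydrogen-bearing carbon C2, and the outer nitrogen N7 to the acetyl-bearing carbon C4.

The product, `CC(=O)[c:4]1[cH:2][n:9](CC#N)[n:1][n:7]1`, has one new ring of five atoms, a triazole, closed by the new bonds N9-C2 and N7-C4. In that ring N9 bears the cyanomethyl group, C4 the acetyl group and C2 its hydrogen, and C2 stands between N9 and C4. The formal charges of the azide are gone.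

On geometries from B3LYP-D3(BJ)/def2-SVP throughout: electronic energies in the gas phase, with barriers from the separated molecules. 10.8 kcal/mol at B3LYP-D3(BJ)/def2-SVP, 14.2 kcal/mol at B3LYP-D3(BJ)/def2-TZVP: this step's barrier moves by +3.4 kcal/mol between the two. Over 125 steps of the class, computed alike, that change has a median of +3.6 kcal/mol; its middle eight tenths run from +3.0 kcal/mol to +4.8 kcal/mol: this step lies inside that span. For a next step of this class computed alike: add the class's median to the barrier at B3LYP-D3(BJ)/def2-SVP and allow for 1.2 kcal/mol: so near the sum came to the barrier at B3LYP-D3(BJ)/def2-TZVP in eight of ten or more of these steps. Tried on this step: 14.4 kcal/mol expected, 14.2 kcal/mol found at B3LYP-D3(BJ)/def2-TZVP: off by 0.2 kcal/mol, inside the allowance.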